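In `CC(=O)OC[S@@:6](=O)[O:8][CH2:1][C:9]#[CH:3]>>CC(=O)OC[S@:6](=O)([CH:3]=[C:9]=[CH2:1])=[O:8]`, the bond C3-S6 has to be made and the bond C1-O8 has to be broken. As drawn, from left to right, this step is a [2,3] rearrangement of a propargyl sulfinate to an allenyl sulfone. The reactant, `[CH:3]#[C:9][CH2:1][O:8][S@:6](=O)COC(C)=O`, is an ester of a sulfinic acid: S6 carries one doubly bonded oxygen, a methylene group that bears the oxygen of an acetate ester, and O8, which is singly bonded to S6 and links it to C1. C1 is a methylene carbon attached to C9, and C9 is joined by a triple bond to C3, the alkyne end, which carries one hydrogen and has no bond to sulfur. The product, `[CH2:1]=[C:9]=[CH:3][S:6](=O)(=[O:8])COC(C)=O`, is a sulfone with an allene chain on sulfur. In it, S6 is bonded to C3, and O8 is bonded to S6 alone, by a double bond, which gives the sulfur two doubly bonded oxygens. C1 is a terminal methylene carbon, doubly bonded to C9. C3-C9, a triple bond in the reactant, is a double bond in the product, and C9 stands between two double bonds. Reaction energies are differences between the reactant and the product, each at its lowest located minimum; the energies are electronic, in the gas phase; both levels are run on one set of geometries, from B3LYP-D3(BJ)/def2-SVP. From B3LYP-D3(BJ)/def2-SVP to B3LYP-D3(BJ)/def2-TZVP this step's reaction energy goes from -1.4 kcal/mol to -16.2 kcal/mol; that is a shift of -14.8 kcal/mol. Within the class, over 78 counted steps, the same change of level shifts the reaction energy by -14.3 kcal/mol in the median, by -15.3 kcal/mol to -13.1 kcal/mol in eight of ten; this step is among those counted and lies inside that span. On a further step of the class, the reaction energy at B3LYP-D3(BJ)/def2-TZVP is estimated as the one at B3LYP-D3(BJ)/def2-SVP less 14.3 kcal/mol; 1.2 kcal/mol is the margin (how far that span reaches from its median); what the margin covers is the shift's spread among the counted steps, not the error of either level. This step by the rule: -1.4 kcal/mol less 14.3 kcal/mol comes to -15.7 kcal/mol; at B3LYP-D3(BJ)/def2-TZVP the calculation gives -16.2 kcal/mol; the difference, 0.5 kcal/mol, is inside the margin.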